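In the step drawn as `C#[C:6][C:3](C)(C[CH:1]=[O:7])[NH2:4]>>[H]/[N:4]=[C:3](\C)C[CH:1]([OH:7])[C:6]#C`, an ethynyl group, a methyl group and an amino group sit on C3, and a single methylene carbon joins C3 to the aldehyde carbon C1. A class here gathers steps in which the same bonds change; in this step a carbon-carbon bond forms, a hydrogen-oxygen bond forms, a carbon-carbon bond breaks, a hydrogen-nitrogen bond breaks, a carbon-nitrogen single bond becomes a double bond and a carbon-oxygen double bond becomes a single bond; its fellow members are steps that start from one molecule, from a public data set, recomputed here. The sorting looks at the changing bonds and at which of them share an atom, at nothing beyond in the molecule; the members hold up to 10 non-hydrogen atoms. The reactant is an amino aldehyde whose C3 bears no hydrogen. C1 bears one hydrogen and its double bond to O7. N4 bears two hydrogens, one of them H4. C6 is the inner carbon of the ethynyl group, triply bonded to a terminal carbon that bears one hydrogen. The ethynyl group changes its place from C3 to C1: C3-C6 breaks and C1-C6 forms. H4 passes from nitrogen to oxygen: N4-H4 breaks and O7-H4 forms. In the same step C3-N4 rises to a double bond and C1-O7 drops to a single bond. At the saddle point the reacting atoms C1, C6, C3, N4, H4 and O7 form a ring of six atoms. The product is an imine and a secondary alcohol: C3 now bears a doubly bonded N4 with one hydrogen, and C1 bears the hydroxy group, the ethynyl group and one hydrogen. Gas phase, electronic energies, barriers from the minimum at the reactant end of the path; the geometries come from B3LYP-D3(BJ)/def2-SVP. This step's barrier reads 54.4 kcal/mol at M06-2X/def2-TZVP and 52.9 kcal/mol at ωB97M-V/def2-TZVP, a move by -1.5 kcal/mol. That move has a median of +0.2 kcal/mol in its class (60 steps computed alike) and runs from -0.9 kcal/mol to +2.9 kcal/mol in eight of ten: this step lies under the lower end of that span. A small median move, +0.2 kcal/mol: the allowance is what to mind; take the barrier at M06-2X/def2-TZVP of a next step computed alike and add the median of its class; the barrier at ωB97M-V/def2-TZVP should lie within 2.7 kcal/mol of that: in the class itself that held for eight of ten or more of the steps. With nothing added this step's barriers at M06-2X/def2-TZVP and at ωB97M-V/def2-TZVP lie 1.5 kcal/mol apart; adding the median gives 54.6 kcal/mol and leaves 1.7 kcal/mol: within the allowance; here the barrier at M06-2X/def2-TZVP taken as it is lies nearer than the sum; the allowance is the greater distance from the median to an end of the span, so a step past the end nearer the median may still lie within it. This step is itself among the 60 steps counted.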